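Which bonds change in `C[C:2](F)=[C:7]=O.C1C[CH:4]=[CH:8]1>>C[C@@:2]1(F)[C:7](=O)[C@@H:8]2CC[C@H:4]12`, and what barrier does the calculation find for this step?

In the ketene `C[C:2](F)=[C:7]=O`, C2 bears a methyl group and a fluorine atom and is joined by a double bond to C7, which carries the oxygen atom by a second double bond. C7 has no other substituent: its two neighbours are C2 and oxygen. In the alkene `C1C[CH:4]=[CH:8]1`, C4 and C8 are joined by the double bond and lie in a ring of four carbons. Each of them bears one hydrogen and one methylene group of that ring, and the two methylene groups are bonded to each other. As drawn, from left to right, this step is a [2+2] cycloaddition of a ketene with an alkene to a cyclobutanone.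

The ketene brings its C2-C7 double bond to the reaction, and the alkene brings its C8-C4 double bond. Two bonds form between the molecules: C2-C4 joins the substituted end of the ketene to one alkene carbon, and C7-C8 joins the central ketene carbon to the other. In the same step, C2-C7 drops to a single bond and C8-C4 drops to a single bond. The double bond from C7 to oxygen stays as drawn, and so do the methyl group and the fluorine atom on C2 and the hydrogens on C4 and C8. The product `C[C@@:2]1(F)[C:7](=O)[C@@H:8]2CC[C@H:4]12` holds every atom of the two reactants. What is new in it is a second ring of four carbons, made up of C2, C7, C8 and C4, a cyclobutanone with its carbonyl at C7, which shares C8-C4 with the old ring. C2 now bears the methyl group, the fluorine atom, C7 and C4, and it is drawn with a defined configuration, as are C4 and C8.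

Barriers from the separated molecules, in electronic energy, in the gas phase, on geometries optimised at B3LYP-D3(BJ)/def2-SVP. +4.2 kcal/mol: by so much this step's barrier moves from B3LYP-D3(BJ)/def2-SVP, 8.0 kcal/mol, to B3LYP-D3(BJ)/def2-TZVP, 12.2 kcal/mol. Over 87 steps of the class, computed alike, that change has a median of +2.9 kcal/mol; its middle eight tenths run from +2.0 kcal/mol to +4.0 kcal/mol: this step lies over the upper end of that span. Add the class's median to a barrier at B3LYP-D3(BJ)/def2-SVP: in eight of ten or more of these steps the sum lay within 1.1 kcal/mol of the barrier at B3LYP-D3(BJ)/def2-TZVP; on a next step of the class allow for as much. This step's own sum, 10.9 kcal/mol, misses its barrier at B3LYP-D3(BJ)/def2-TZVP by 1.3 kcal/mol: more than the allowance; without the median added the miss is 4.2 kcal/mol; this step is one of the 87 steps counted.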